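At what share of its path does the saddle point of the step `N#C[C:1]1=[C:8](C#N)[C@H:9]2[CH2:4][CH2:7][C@@H:5]1[CH:6]=[C:11]2c1cccc(Cl)c1>>N#C[c:1]1[c:8](C#N)[cH:9][c:11](-c2cccc(Cl)c2)[cH:6][cH:5]1.[CH2:4]=[CH2:7]` stand, and how does that compare with the steps of its class?

The bonds to be made and broken are these: C9-C4 and C5-C7 break, C7-C4 rises to a double bond, C9-C8, C9-C11, C1-C5 and C5-C6 gain double-bond character, and C8-C1 and C6-C11, the two ring double bonds of the reactant, go down in order as they become bonds of the new benzene ring. As drawn, from left to right, this step is a retro-Diels-Alder loss of an alkene from a bicyclooctadiene to an arene.

The reactant `N#C[C:8]1=[C:1](C#N)[C@H:5]2[CH:6]=[C:11](c3cccc(Cl)c3)[C@@H:9]1[CH2:4][CH2:7]2` is a bicyclic carbon frame. Its two bridgehead carbons are C5 and C9, each with one hydrogen, and three bridges join them. One bridge is the pair C1 and C8, joined by a double bond; another is the pair C6 and C11, also joined by a double bond; the remaining bridge is the pair C7 and C4, two methylene carbons joined by a single bond. C5 is bonded to C1, C6 and C7, and C9 to C8, C11 and C4.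

Each of C1 and C8 carries a cyano group. C11 carries the chlorophenyl group, whose chlorine stands meta to the link with C11. C6 carries one hydrogen, and C4 and C7 carry two hydrogens each and no other group. Seen from the breaking bonds, C9 has as neighbours C8 with its cyano group and C11 with its aryl group, and C5 has as neighbours C1 with its cyano group and C6 with its hydrogen. Both neighbours of C9 thus bear a group other than hydrogen, and one neighbour of C5 does.

The six carbons C1, C8, C9, C11, C6 and C5 make up a six-membered ring in the reactant. All six of its bonds are kept through the step, and only their orders change. The products are `N#C[c:1]1[cH:5][cH:6][c:11](-c2cccc(Cl)c2)[cH:9][c:8]1C#N`, in which that ring is a benzene ring with cyano groups on C1 and C8, the chlorophenyl group on C11 and hydrogens on C9, C6 and C5, and ethene `[CH2:4]=[CH2:7]`, made of C4 and C7.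

A bond's progress is the share made of its change in Wiberg bond order from end to end of the path; the energies, electronic, in the gas phase, at B3LYP-D3(BJ)/def2-SVP, count from the minimum at the reactant end of the path. 30.9 kcal/mol is the barrier, +0.2 kcal/mol the reaction energy. The saddle point in numbers: C9-C4 2.10 Å (bond order 0.47) and C5-C7 2.13 Å (bond order 0.44). On the mean the two breaking bonds have come 52% of their way at the saddle point; the 43 steps of its class computed alike show a median of 50%, eight of ten between 49% and 50%: this step lies over the upper end of that span. Halved at the median of their reaction energies, -10.3 kcal/mol, these steps show a median of 49% at the saddle points of the more downhill half and of 50% in the other half: within a point of each other: in this class the two halves do not part; this step is of the less downhill half. Three classes computed alike, in the order of their median reaction energies, each with that median and with the median of how far the bonds have come at its saddle points: a loss of carbon dioxide from a dioxazolone to an isocyanate (the Lossen type), 65 steps: -46.0 kcal/mol, 45%; this step's class, 43 steps: -10.3 kcal/mol, 50%; an electrocyclic ring opening of a cyclobutene, 210 steps: -9.5 kcal/mol, 45%. A next step of this step's class has one point to allow for around the class's median: eight of ten or more of its steps keep within that.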